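A: On seeing `C1(c2c[nH]c3ccccc32)=CC[C@H](NCc2c(F)c[c:6]([cH:7][cH:3]2)OCC(=O)NO)CC1.F[C:4](F)F>>[CH:3]1[C@@H:7]([C:4](F)(F)F)[C:6](C=C(C=1CN[C@H]1CC=C(CC1)c1c2c(cccc2)[nH]c1)F)OCC(=O)NO`, the forecaster thought of a reactive, strongly electrophilic carbon radical adding to a ring.

B: What can we read off the drawing itself?

A: The partner is the trifluoromethyl radical, with its unpaired electron on C4. In the substrate, C7 carries a hydrogen and stands between C3 and C6, and C6 bears the ether oxygen. The ring also carries a fluorine, and the carbon bonded to C3 bears the side chain with the amine. The new bond C7-C4 forms. C6-C7 falls to a single bond, and so does C7-C3. In the product as drawn, C7 holds the trifluoromethyl group beside its hydrogen, and C6 carries the unpaired electron.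

B: What class does the step belong to?

A: What happens here is an addition of a small carbon radical to a carbon of a six-membered aromatic ring.

B: What did the forecaster make of the barrier?

A: It reasoned that so reactive a radical should meet only a small electronic barrier. It expected a large entropy penalty because two species would become one. The forecaster argued that translational and rotational freedom would be lost in the transition state. It concluded that the free energy barrier should combine the electronic barrier with that penalty.

B: And the geometry at the transition state?

A: The forecaster pictured an early transition state because the addition should be strongly exothermic. C7-C4 should remain long there, well beyond a normal single bond.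

B: Then let us turn to the calculation. How do I read its energies?

A: Throughout, gas-phase free energy (298 K, 1 atm, low modes after Grimme) is meant, measured from the isolated molecules. The origin of both geometries and energies is OrbMol v2, which is a neural network potential.

B: How high does the step stand?

A: The calculation gives the step a barrier of 13.7 kcal/mol. The blind forecast of 12.0 kcal/mol for the barrier lies 1.7 kcal/mol under the calculated value. A single initial conformer stands behind the barrier.

B: And the balance between the two sides?

A: It comes out as a reaction energy that comes to -9.6 kcal/mol between the separate, relaxed molecules of the two sides.

B: Now the ring bonds around the attacked carbon.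

A: The ring shows a C6-C7 length of 1.39 Å at the start of the path, C6-C7 measuring 1.42 Å at the transition state and C6-C7 measuring 1.50 Å at the path's end. Beside that bond stands C7-C3 measuring 1.38 Å in the path's first minimum, C7-C3 measuring 1.41 Å at the transition state and C7-C3 measuring 1.50 Å at the path's product end.

B: And the new bond?

A: The computed structures have C7-C4 of length 1.54 Å at the path's end, with C7-C4 at 2.18 Å in the transition state. The guess of 2.30 Å for C7-C4 is 0.12 Å longer than the calculated value. The potential was trained to match ωB97M-V in def2-TZVPD. The energy of the separated reactants was raised by four tenths of a kcal/mol, to match DFT on related steps.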